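The forecaster could see the two structures, the bonds that change, the level of theory and the medium; it could see no number from the calculation. The step as drawn is `C[O:2][CH:5](C)[C:8](=O)[NH:6]C>>C[O:2][C:8](=O)[CH:5](C)[NH:6]C`.

Read the left side first. C5 carries a methyl group and the methoxy oxygen O2, and it is also bonded to C8. C8 is the amide carbon, with a double bond to the carbonyl oxygen and a single bond to N6. N6 carries a methyl group of its own. On the right side the two heteroatoms have traded places. O2 now sits on C8, and C8 is an ester carbon in the product. N6 sits on C5 as part of a methylamino group. The bond between C5 and C8 stays in place, and so does the carbonyl oxygen. The three methyl groups come along unchanged. Two bonds break: C5-O2 breaks and N6-C8 breaks. Two bonds form: C5-N6 forms and C8-O2 forms. At the transition state C5, N6, C8 and O2 form a ring of four atoms.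

From these drawings alone the forecaster reasoned that a double shift of this kind would be costly. The forecaster argued that the amide carbon-nitrogen bond would have to stretch considerably before O2 could bond to C8. The forecaster judged that the carbon-oxygen bond at C5 would also be strong. The forecaster thought that the four-atom arrangement would bring the lone pairs of O2 and N6 toward their new carbons at poor angles. The forecaster expected the exchange to be close to neutral in energy. The forecaster pictured both new bonds needing to be well along at once. The forecaster concluded that the transition state should stand in the middle of the path. The forecaster guessed a figure for the barrier and one for each of the lengths of C8-O2 and N6-C8.

Now to the calculation. For everything that follows, the level is M06-2X/def2-TZVP//B3LYP-D3(BJ)/def2-SVP in the gas phase and the energies are given in electronic energy, unless something else is named; a barrier is counted from the minimum at the reactant end of the path. A chemist looking at any proposed step wants the height of the climb before anything else. The calculation finds a barrier of 89.1 kcal/mol in electronic energy above the minimum at the reactant end of the path at M06-2X/def2-TZVP//B3LYP-D3(BJ)/def2-SVP in the gas phase. The blind forecast of 50.0 kcal/mol for the barrier in electronic energy above the minimum at the reactant end of the path at M06-2X/def2-TZVP//B3LYP-D3(BJ)/def2-SVP in the gas phase was 39.1 kcal/mol too low.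

Next come the two bonds at the carbonyl carbon. For the new bond to the methoxy oxygen, the optimised structures have C8-O2 at 1.34 Å at the product end of the path and C8-O2 at 1.56 Å at the transition state. The forecast of 1.95 Å for C8-O2 was 0.39 Å too long. The old amide bond appears with N6-C8 at 1.36 Å at the reactant end of the path and N6-C8 at 1.47 Å at the transition state. The forecast of 1.80 Å for N6-C8 was 0.33 Å too long.

The other carbon has its own pair of bonds to look at. The bond from C5 to the methoxy oxygen shows C5-O2 at 1.42 Å at the reactant end of the path and C5-O2 at 2.21 Å at the transition state. The new bond at C5 shows C5-N6 at 2.31 Å and C5-N6 at 1.45 Å at the product end of the path.

What does the motion across the saddle point look like? The structure at the top of the climb carries a single imaginary frequency of 252i cm-1. Of the four bonds, the old amide bond has its own entry here: of the stretching of the four forming and breaking bonds in the imaginary mode, N6-C8 makes up 3%.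

Here by bond order is meant the Wiberg bond order in the IAO basis, by charge the IAO charge, at B3LYP-D3(BJ)/def2-SVP. The carbonyl carbon shows C8 with a charge of 0.40 e at the reactant end of the path and C8 with a charge of 0.49 e at the transition state. The other carbon shows C5 with a charge of 0.05 e at the reactant end of the path and C5 with a charge of 0.09 e at the transition state. The migrating oxygen appears as O2 with a charge of -0.39 e at the reactant end of the path and O2 with a charge of -0.44 e at the transition state. The migrating nitrogen appears as N6 with a charge of -0.32 e at the reactant end of the path and N6 with a charge of -0.36 e at the transition state.

How far has each bond come? Among the new bonds, the bond order of C5-N6 at the transition state, 0.29, is smaller than that of C8-O2, 0.66. Among the old bonds, the bond order of N6-C8 at the transition state, 0.89, is larger than that of C5-O2, 0.23. Take the pair at C5: C5-O2 has covered 77% of the way to its product bond order at the transition state, and C5-N6 has covered 28% of the way to its product bond order. Take the pair at C8: C8-O2 has covered 59% of the way to its product bond order, and N6-C8 has covered 29% of the way to its product bond order. The forecaster pictured both new bonds well along at once, but C5-N6 is less advanced than that and lags behind C8-O2. On average the four forming and breaking bonds stand at 48% of their change in bond order. On its place along the path, the blind forecast that the transition state would be central holds: the transition state is central.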